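On seeing `CC[C@@H](C)[NH:6][CH:9]=O`, the forecaster thought of two hydrogens on neighbouring atoms that would have to leave as a pair. H6 sits on N6 and H9 sits on the formyl carbon C9. On the product side stand `CC[C@@H](C)[N:6]=[C:9]=O` and `[H][H]`. The drawn change is compact. N6-H6 breaks, C9-H9 breaks, and H6-H9 forms. N6-C9 rises to a double bond. The oxygen on C9 is drawn with its double bond on both sides, and the sec-butyl group on N6 is carried through unchanged. The reacting atoms close a ring of four at the saddle point.

How costly should such an event be? The forecaster reasoned that the two hydrogens would have to be pushed toward each other with poor orbital overlap in a tight ring. It reasoned that both departing bonds are strong ones, and that the delocalisation of the amide would have to be given up on the way. The forecaster judged that the alkyl group on nitrogen could help only slightly and would not alter the character of the step. From all this a very costly step was expected.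

Where on the path should the saddle point lie? The forecaster assumed that trading an amide for the cumulated product and dihydrogen would cost energy. It reasoned that a tight, energy-consuming process should put its transition state late. The departing bonds were expected to be well stretched there, and the new bond between the hydrogens was expected to be close to its final length.

The geometry comes before the energy, and the bond between the two hydrogens is the natural place to start. In the optimised saddle point there is an H6-H9 distance of 1.01 Å at the transition state, to be set beside an H6-H9 distance of 0.76 Å at the product end of the path. On that separation, the blind forecast of 1.02 Å for H6-H9 at the transition state was 0.01 Å too long, which counts as a hit.

Next, the bond from nitrogen to its hydrogen. The path begins with an N6-H6 distance of 1.01 Å at the reactant end of the path, and the saddle point has an N6-H6 distance of 1.37 Å at the transition state. The forecast of 1.38 Å for N6-H6 was 0.01 Å too long, which counts as a hit.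

The third bond of the ring is the one at the formyl carbon. The calculation finds a C9-H9 distance of 1.12 Å at the reactant end of the path and a C9-H9 distance of 1.53 Å at the transition state. The saddle point carries a single imaginary frequency of 2018i cm-1. Within that motion, H6-H9 makes up 46% of the stretching of the three forming and breaking bonds in the imaginary mode, while N6-H6 makes up 40% of the stretching of the three forming and breaking bonds in the imaginary mode.

How high is the saddle point? One convention covers the energies: the level is B3LYP-D3(BJ)/def2-SVP in the gas phase and the energies are given in electronic energy, unless something else is named; a barrier is counted from the minimum at the reactant end of the path. With larger basis sets and other functionals on the same structures, the step has an 85.5 kcal/mol barrier in electronic energy above the minimum at the reactant end of the path at M06-2X/def2-TZVP//B3LYP-D3(BJ)/def2-SVP in the gas phase and an 84.0 kcal/mol barrier in electronic energy above the minimum at the reactant end of the path at ωB97M-V/def2-TZVP//B3LYP-D3(BJ)/def2-SVP in the gas phase. The geometry's own level yields an 81.7 kcal/mol barrier in electronic energy above the minimum at the reactant end of the path at B3LYP-D3(BJ)/def2-SVP in the gas phase. Against this figure, the blind forecast of 79.0 kcal/mol for the barrier in electronic energy above the minimum at the reactant end of the path at B3LYP-D3(BJ)/def2-SVP in the gas phase was 2.7 kcal/mol too low.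

What remains is how far each bond has come when the top is reached. For this question the bond orders are of Wiberg's kind, in the IAO basis and the charges are IAO charges. Of the two breaking bonds, N6-H6 has made 62% of its change in bond order at the transition state and C9-H9 has made 60% of its change in bond order. For the new bond, H6-H9 has made 35% of its change in bond order. The bond that links nitrogen and carbon shows a bond order of 1.54 for N6-C9. Across the ring, the three forming and breaking bonds have made 52% of their change in bond order on average. As to the place of the saddle point on the path, the blind forecast that the transition state would be late does not hold: this is a central transition state.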